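`C[C:1](C)=[N+:9](c1ccccc1)[BH3-:4]>>C[CH:1](C)[N:9](c1ccccc1)[BH2:4]`

`C[C:1](C)=[N+:9](C1CC1)[BH3-:4]>>C[CH:1](C)[N:9](C1CC1)[BH2:4]`

Read from left to right, both reactions drawn here are of one class: each is a hydride shift from boron to carbon in the Lewis adduct of a borane and an imine.

The single change between the two structures is the group on N9: a phenyl ring in the phenyl member, a cyclopropyl ring in the cyclopropyl member, each bonded to N9 through one ring carbon. The phenyl ring has six carbon atoms, the cyclopropyl ring three. All else in the two reactants is drawn alike. C1 carries two methyl groups and is double-bonded to N9, which bears the formal positive charge. N9 is also bonded to B4, which bears the formal negative charge and three hydrogens, one of them H4. In both members H4 shifts from B4 to C1: the B4-H4 bond breaks, the H4-C1 bond forms, and C1-N9 drops to a single bond. The varied group sits on N9, an atom of the C1-N9 bond, next to C1 and B4, the two atoms between which H4 shifts; its own bond to N9 is drawn alike on both sides. Each product is neutral: N9 carries the varied group, the isopropyl group built on C1, and B4, which keeps two hydrogens.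

The barriers are given at B3LYP-D3(BJ)/def2-SVP, in the gas phase, all of them; the zero of both barriers is the reactant at its lowest located minimum; both kinds of energy rest on the geometries computed at B3LYP-D3(BJ)/def2-SVP, and the harmonic frequencies are computed there too; two barriers that lie 1.0 kcal/mol or less apart count as too close to call; 298.15 K and 1 atm, ideal gas, are the conditions of the free energies. For the phenyl member the barrier in electronic energy is 25.9 kcal/mol, for the cyclopropyl member it is 25.4 kcal/mol: the two lie 0.5 kcal/mol apart, too close to call. In free energy, the phenyl member has a barrier of 26.9 kcal/mol and the cyclopropyl member one of 24.9 kcal/mol, a gap of 2.0 kcal/mol with the cyclopropyl member as the lower. The barriers move by +1.0 kcal/mol for the phenyl member and by -0.5 kcal/mol for the cyclopropyl member between electronic energy and free energy: the gap (the cyclopropyl member's barrier less the phenyl member's) goes from -0.5 kcal/mol to -2.0 kcal/mol and so moves by 1.5 kcal/mol. For the 130 pairs counted in this class, which 95 reactions make up, the sizes of the moves have these medians: 0.8 kcal/mol for a barrier, 0.6 kcal/mol for a gap; for eight of ten gaps the move is 1.3 kcal/mol or less; of the 83 pairs whose gap is called in electronic energy, the order in free energy is the same in 74, the reverse in none and too close to call in 9; the class's count takes in this pair too. If a further pair of this class is in question, the gap in electronic energy stands for the gap in free energy, give or take 1.3 kcal/mol in eight cases of ten; a single barrier moves further, though by less than twice as much: 0.8 kcal/mol in the median against 0.6 kcal/mol; what is counted is what the change of the kind of energy does to a pair's gap, not the error of the harmonic treatment. With 1.5 kcal/mol, the move of this pair's gap lies beyond the allowance of 1.3 kcal/mol; the order of the two is too close to call in electronic energy and called in free energy, with the cyclopropyl member the lower.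

How often such an estimate holds was counted on some computed cases of the class; for further cases it may hold less often.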